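`N[C:3](=[O:1])[NH:7][CH2:2]CO`

Nothing here is taken on trust until a number stands behind it. Begin with the ring of four atoms in which the bonds change: O1, C3, N7 and C2. In the reactant `N[C:3](=[O:1])[NH:7][CH2:2]CO` the carbonyl carbon C3 carries O1 through a double bond and N7 through a single bond, and N7 holds the methylene carbon C2 of the hydroxyethyl chain. In the product `N[C+:3]([O:1][CH2:2]CO)[NH-:7]` the same methylene carbon is attached to O1, and N7 is drawn with a negative formal charge next to a positive one on C3. The whole change is `N[C:3](=[O:1])[NH:7][CH2:2]CO>>N[C+:3]([O:1][CH2:2]CO)[NH-:7]`.

What must happen is plain from the drawings. O1-C2 forms. N7-C2 breaks. C2 moves from one arm of the urea unit to the other, while C3 stays bonded to both O1 and N7 and closes the ring of reacting atoms.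

What is open? Does C2 let go of nitrogen and take hold of oxygen in one motion, or one after the other? Where on the path does the transition state lie? How high is the top?

Before any of this can be weighed, the yardsticks have to be fixed. For the bonds: by bond order is meant the Wiberg bond order in the IAO basis, by charge the IAO charge. For the energies: unless something else is named, an energy here is an electronic energy at B3LYP-D3(BJ)/def2-SVP in the gas phase, and a barrier is counted from the minimum at the reactant end of the path.

Now walk the path from the reactant end. The thing to watch is C2 and its two distances, one to the nitrogen it is bonded to and one to the oxygen across the ring. The calculation finds that at 25% of the stretch of the path in which the bonds change the electronic energy at B3LYP-D3(BJ)/def2-SVP in the gas phase is 57.3 kcal/mol above the minimum at the reactant end of the path, with O1-C2 at 2.28 Å (bond order 0.07), N7-C2 at 2.00 Å (0.73).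

A sceptic asks next where the top of the path stands. In the computed path the transition state lies at 51% of the stretch of the path in which the bonds change.

Beyond the top the same two contacts of C2 are the ones to read again, this time with an eye on what remains of the bond to nitrogen and what has been made of the bond to oxygen. On the product side, at 73% of the stretch of the path in which the bonds change the electronic energy at B3LYP-D3(BJ)/def2-SVP in the gas phase is 62.0 kcal/mol above the minimum at the reactant end of the path, with O1-C2 at 1.90 Å (bond order 0.66), N7-C2 at 2.41 Å (0.08).

Two points show where the atoms stand at two places; the question of sequence needs its own answer. As for the sequence, along the path O1-C2 lags behind N7-C2. It can be given in positions as well: N7-C2 is half changed at 42% of the stretch of the path in which the bonds change, and O1-C2 is half changed at 58% of that stretch.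

Does the path pause anywhere between the two events? By the computed profile, the path runs in one stage.

That leaves the height, the number on which everything else depends. The top of this four-membered arrangement comes out as a 74.3 kcal/mol barrier in electronic energy above the minimum at the reactant end of the path at B3LYP-D3(BJ)/def2-SVP in the gas phase. One functional with one basis is one opinion, and a second is worth asking for on the same geometries. It returns a 74.1 kcal/mol barrier in electronic energy above the minimum at the reactant end of the path at ωB97M-V/def2-TZVP//B3LYP-D3(BJ)/def2-SVP in the gas phase.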